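`C/[N:3]=[N+:2](\C)[N-:6]C(=O)C(F)(F)F.[CH:7]#[CH:9]>>C[N:3]1[N:2](C)[N:6](C(=O)C(F)(F)F)[CH:9]=[CH:7]1`

`C/[N:3]=[N+:2](\C)[N-:6]c1cccc(F)c1.[CH:7]#[CH:9]>>C[N:3]1[N:2](C)[N:6](c2cccc(F)c2)[CH:9]=[CH:7]1`

Read from left to right, both reactions drawn here are of one class: each is a 1,3-dipolar cycloaddition of an azimine to an alkyne.

Both reactions start from the same alkyne, with one hydrogen on each of C7 and C9, and from the same azimine chain N3, N2, N6. N3 carries a methyl group and is drawn doubly bonded to N2; N2 carries the second methyl group and a formal positive charge; N6 carries a formal negative charge. In the trifluoroacetyl member and in the 3-fluorophenyl member alike, two bonds form, N3-C7 and N6-C9, and no bond breaks as drawn. N3-N2 drops to a single bond, and C7-C9, drawn triple in the alkyne, is drawn double in the product. The one group that is changed stands on N6, a terminal atom of the chain and one of the two nitrogens that gain a new bond to carbon. In the trifluoroacetyl member N6 is bonded to the carbonyl carbon of that group, which bears the trifluoromethyl group. In the 3-fluorophenyl member N6 is bonded to a benzene ring with a fluorine meta to that bond. Each product is an uncharged five-membered ring of N3, N2, N6, C9 and C7, with the three substituents staying on their nitrogens.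

Two barriers that lie 1.0 kcal/mol or less apart count as too close to call; electronic energy and the level B3LYP-D3(BJ)/def2-SVP apply to every barrier here; the two barriers have the same kind of zero: the separated molecules; each structure is the one optimised in the gas phase, with the solvent model added by a single-point calculation.

The trifluoroacetyl member comes to a barrier of 6.5 kcal/mol in the gas phase, the 3-fluorophenyl member to one of 12.7 kcal/mol; between the two lies a gap of 6.2 kcal/mol, the trifluoroacetyl member being the lower.

In a conductor-like polarizable continuum model of acetonitrile the calculation gives 11.8 kcal/mol for the trifluoroacetyl member and 15.2 kcal/mol for the 3-fluorophenyl member; the gap is 3.4 kcal/mol, and the lower barrier is the trifluoroacetyl member's.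

From the gas phase to the conductor-like model of acetonitrile the trifluoroacetyl member's barrier moves by +5.3 kcal/mol and the 3-fluorophenyl member's by +2.5 kcal/mol: the gap (the 3-fluorophenyl member's barrier less the trifluoroacetyl member's) goes from +6.2 kcal/mol to +3.4 kcal/mol and so moves by 2.8 kcal/mol.

Over 354 counted pairs, made of 297 reactions of this class, barriers move by 3.7 kcal/mol in the median, gaps by 1.1 kcal/mol, each taken without its sign; in eight of ten pairs the gap moves by 2.1 kcal/mol at most; of the 213 pairs whose gap is called in the gas phase, the order in the conductor-like model of acetonitrile is the same in 173, the reverse in 2 and too close to call in 38; the class's count takes in this pair too.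

If a further pair of this class is in question, the gap in the gas phase stands for the gap in the conductor-like model of acetonitrile, give or take 2.1 kcal/mol in eight cases of ten; a barrier by itself moves by 3.7 kcal/mol in the median, at least twice as far as a gap (1.1 kcal/mol); none of these numbers says how accurate the continuum model is.

Worked on this pair: a move of 2.8 kcal/mol, beyond the allowance of 2.1 kcal/mol; and the order stands: the lower barrier is the trifluoroacetyl member's in the gas phase and in the conductor-like model of acetonitrile.

How often such an estimate holds was counted on some computed cases of the class; for further cases it may hold less often.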